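Which bonds have to be made and broken here, in `CC(=O)/[C:10]([CH:8]=[CH2:4])=[CH:9]/[CH:1]=[CH:3]\[C:6](C)=[CH2:11]>>CC(=O)[C:10]1=[CH:8]/[CH2:4][CH2:11]\[C:6](C)=[CH:3]/[CH:1]=[CH:9]\1`? Take the labels in turn and walk along the chain with me. C4 and C11 are the two methylene ends of the chain, and C4-C11 is the one new bond. No bond breaks outright. Look next at what has to happen to the double bonds on the way round. C4-C8, C10-C9, C1-C3 and C6-C11 each drop to a single bond. C8-C10, C9-C1 and C3-C6 each rise to a double bond. The acetyl group stays on C10 and the methyl group stays on C6. Count the atoms of the ring in the product and you reach eight.

What do you want to know about this step? How high is its saddle point? From which point on the path do you count that height? How far does the number move when you change the level of theory, and how far when you change the medium? And where does the step end up?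

As drawn, from left to right, this step is an 8 pi electrocyclic ring closure of an octatetraene. The barrier is counted from the lowest conformer of the tetraene; the reactant end of the computed path is a coiled form of the chain that lies above that conformer, so a height counted from that end is smaller and is not the barrier of the reaction.

Now you need a convention for the energies: what follows is electronic energy at ωB97M-V/def2-TZVP on geometries from B3LYP-D3(BJ)/def2-SVP in the gas phase, with each barrier counted from the reactant at its lowest located minimum, wherever nothing else is named. How high, then, is the saddle point? The closure has to cross an 11.4 kcal/mol barrier above the reactant at its lowest located minimum, in electronic energy at ωB97M-V/def2-TZVP//B3LYP-D3(BJ)/def2-SVP in the gas phase. Does that number change when you move the zero? Yes: start from the minimum at the reactant end of the path and you meet a 4.6 kcal/mol barrier above the minimum at the reactant end of the path, in electronic energy at ωB97M-V/def2-TZVP//B3LYP-D3(BJ)/def2-SVP in the gas phase.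

Now hold the structures still and change the method. Level after level on the same structures (the saddle point and the minima on both sides, from B3LYP-D3(BJ)/def2-SVP), the barrier in electronic energy above the reactant at its lowest located minimum in the gas phase reads 7.8 kcal/mol at B3LYP-D3(BJ)/def2-SVP, 10.0 kcal/mol at M06-2X/6-311+G(d,p), 9.3 kcal/mol at M06-2X/6-31G(d), 10.4 kcal/mol at ωB97X-D/6-311+G(d,p) and 11.4 kcal/mol at ωB97M-V/def2-TZVP. Set each of these against the level that made the geometries, one at a time. Start with the first of them: in electronic energy in the gas phase, the change from B3LYP-D3(BJ)/def2-SVP to M06-2X/6-311+G(d,p)//B3LYP-D3(BJ)/def2-SVP raises the barrier, counted from the reactant at its lowest located minimum, by 2.2 kcal/mol. Next, in electronic energy in the gas phase, the change from B3LYP-D3(BJ)/def2-SVP to M06-2X/6-31G(d)//B3LYP-D3(BJ)/def2-SVP raises the barrier, counted from the reactant at its lowest located minimum, by 1.5 kcal/mol. And for the third, in electronic energy in the gas phase, the change from B3LYP-D3(BJ)/def2-SVP to ωB97X-D/6-311+G(d,p)//B3LYP-D3(BJ)/def2-SVP raises the barrier, counted from the reactant at its lowest located minimum, by 2.6 kcal/mol.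

Last comes the medium. Put a continuum around the molecule: what moves? With one solvent, going from the gas phase to a conductor-like polarizable continuum model of acetonitrile at B3LYP-D3(BJ)/def2-SVP, in electronic energy, moves the barrier, counted from the reactant at its lowest located minimum, by 0.1 kcal/mol: the two values count as about the same, and going from the gas phase to the SMD (solvation model based on density) continuum model of acetonitrile at B3LYP-D3(BJ)/def2-SVP, in electronic energy, moves the barrier, counted from the reactant at its lowest located minimum, by 0.2 kcal/mol: the two values count as about the same. With the other solvent, going from the gas phase to a conductor-like polarizable continuum model of toluene at B3LYP-D3(BJ)/def2-SVP, in electronic energy, moves the barrier, counted from the reactant at its lowest located minimum, by 0.1 kcal/mol: the two values count as about the same, and going from the gas phase to the SMD (solvation model based on density) continuum model of toluene at B3LYP-D3(BJ)/def2-SVP, in electronic energy, moves the barrier, counted from the reactant at its lowest located minimum, by 0.2 kcal/mol: the two values count as about the same.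

Where does the step lead? The step has a reaction energy of -27.5 kcal/mol between the minima at the two ends of the path, in electronic energy at ωB97M-V/def2-TZVP//B3LYP-D3(BJ)/def2-SVP in the gas phase. The step shows a reaction energy of -23.9 kcal/mol between the minima at the two ends of the path, in electronic energy at B3LYP-D3(BJ)/def2-SVP in the gas phase.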